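In `O=[C:9]=[C:6](Cl)Cl.CC(C)(C)C[C:3]#[CH:5]>>CC(C)(C)C[C:3]1=[CH:5][C:6](Cl)(Cl)[C:9]1=O`, C6 carries two chlorine atoms and is doubly bonded to C9, and C9 carries the carbonyl oxygen. C3 carries a methylene group that bears a tert-butyl group, and C5, at the other end of the triple bond, carries a hydrogen atom. Partner A is `O=[C:9]=[C:6](Cl)Cl`, which bears C6 and C9, and partner B is `[CH:5]#[C:3]CC(C)(C)C`, which bears C3 and C5. The step drawn here, read from left to right, is a [2+2] cycloaddition of a ketene with an alkyne to a cyclobutenone.

Two bonds form, C6-C5 and C9-C3. Each new bond joins one carbon of partner A to one carbon of partner B. C6-C9 drops to a single bond, and C3-C5 drops to a double bond. The drawn product holds a four-membered ring. Do the two new bonds form in the same measure at the saddle point, and which has come further? Which partner gives electrons to the other? What does it cost to bend each partner into shape, and how high is the barrier?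

The geometry comes up for inspection next. The calculation places C6-C5 at 2.71 Å and C9-C3 at 1.69 Å at the transition state. Charges are IAO charges and bond orders are Wiberg bond orders in the IAO basis, at B3LYP-D3(BJ)/def2-SVP. C9-C3 is further along than C6-C5 at the transition state. In bond order, C9-C3 stands at 59% of its change in bond order at the transition state, and C6-C5 stands at 17% of its change in bond order. The multiple bonds of the two partners show C6-C9 with a bond order of 1.36 and C3-C5 with a bond order of 2.23. Where does the saddle point lie between the two ends of the path? On average the two forming bonds stand at 38% of their change in bond order, and the transition state is early.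

The charges tell which partner gives electrons: partner B has given up 0.27 e of charge at the transition state, and partner A has taken up 0.27 e of charge at the transition state. The energies come next. Here the level is ωB97M-V/def2-TZVP//B3LYP-D3(BJ)/def2-SVP in the gas phase, energies are told in electronic energy and a barrier is measured from the complex of the two partners, save where something else is named. Between the frontier orbitals, the gap from the HOMO of partner B to the LUMO of partner A at B3LYP-D3(BJ)/def2-SVP, 4.7 eV, is smaller than the gap from the HOMO of partner A to the LUMO of partner B at B3LYP-D3(BJ)/def2-SVP, 7.4 eV. For the bending of the two partners, the electronic distortion energy of partner A at B3LYP-D3(BJ)/def2-SVP in the gas phase, 31.0 kcal/mol, is larger than that of partner B, 8.1 kcal/mol. The 31.0 kcal/mol of electronic energy to distort partner A, the 8.1 kcal/mol of electronic energy to distort partner B and the electronic interaction energy of -26.6 kcal/mol between them add up to the barrier of 12.5 kcal/mol in electronic energy above the separated molecules at B3LYP-D3(BJ)/def2-SVP in the gas phase. The climb comes out as a barrier of 23.7 kcal/mol at ωB97M-V/def2-TZVP//B3LYP-D3(BJ)/def2-SVP in the gas phase, in electronic energy, above the complex of the two partners. The step ends with a reaction energy of -49.3 kcal/mol at ωB97M-V/def2-TZVP//B3LYP-D3(BJ)/def2-SVP in the gas phase, in electronic energy, between the minima at the two ends of the path.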